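What could the forecaster see before any calculation, and what could it not? It had the structures of the two molecules, the bonds that change, the level and the medium. It had no number of the calculation: no energy, no length and no bond order. The drawing itself is this: `O=[C:5]=[C:8](Cl)Cl.C[C:4]#[CH:6]>>C[C:4]1=[CH:6][C:8](Cl)(Cl)[C:5]1=O`. As drawn, from left to right, this step is a [2+2] cycloaddition of a ketene with an alkyne to a cyclobutenone. Here partner A is `O=[C:5]=[C:8](Cl)Cl`, which bears C5 and C8, and partner B is `[CH:6]#[C:4]C`, which bears C4 and C6. C5 stands between the oxygen and C8, and C8 carries two chlorine atoms. C4 carries the methyl group and C6 a hydrogen. Two bonds form, C8-C6 and C5-C4, and the product ring holds four carbon atoms. How much of each bond exists at the saddle point, and what it costs to get there, cannot be read off any of this.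

The forecaster reasoned that C5 would be the electrophilic site of the ketene. It expected C5-C4 to be the shorter new bond at the saddle point. It expected C8-C6 to stay long and to close mostly beyond that point. The forecaster thought the two chlorine atoms would make C5 more electrophilic and would lower the barrier. It reasoned that bonding at C4 would put developing positive character on C6, and that the methyl group could not stabilise it there. That orientation should cost somewhat more, in the forecaster's view. It pictured one new bond roughly midway and the other barely begun. The forecaster concluded that the transition state would be central between reactants and product.

What has to be known first? Where the atoms stand at the saddle point. For the bond to the chlorine-bearing carbon, the optimised structure has C8-C6 measuring 2.71 Å at the transition state. The forecast of 2.45 Å for C8-C6 was 0.26 Å too short. The other new bond needs the same check, and the saddle point has C5-C4 measuring 1.71 Å. The forecast of 1.95 Å for C5-C4 was 0.24 Å too long. For scale, the computed path ends with C8-C6 measuring 1.51 Å at the product end of the path and C5-C4 measuring 1.50 Å.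

A length alone leaves open how much bond is present, so a second measure is needed. For that measure, the charges are IAO charges and the bond orders are of Wiberg's kind, in the IAO basis, at B3LYP-D3(BJ)/def2-SVP. Inside the partners, the saddle point has C8-C5 with a bond order of 1.37 at the transition state and C4-C6 with a bond order of 2.25. Of the new bonds, C8-C6 has made 17% of its change in bond order, and C5-C4 has made 57% of its change in bond order. On average the two forming bonds stand at 37% of their change in bond order. The blind forecast that the transition state would be central does not hold: the transition state is early.

Which way does charge travel on the way there? The orbitals come next: the gap from the HOMO of partner A to the LUMO of partner B at B3LYP-D3(BJ)/def2-SVP, 7.8 eV, is larger than the gap from the HOMO of partner B to the LUMO of partner A at B3LYP-D3(BJ)/def2-SVP, 4.7 eV. The charge count stands beside them: partner A has taken up 0.27 e of charge at the transition state.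

Now the energies, and a sceptic asks first what they are energies of. Here what follows is electronic energy at ωB97M-V/def2-TZVP on geometries from B3LYP-D3(BJ)/def2-SVP in the gas phase wherever nothing else is named, with each barrier counted from the complex of the two partners. What about the end of the path? The calculation has a reaction energy in electronic energy between the minima at the two ends of the path at ωB97M-V/def2-TZVP//B3LYP-D3(BJ)/def2-SVP in the gas phase that comes to -51.4 kcal/mol. Who pays for the deformation at the saddle point? The electronic distortion energy of partner B at B3LYP-D3(BJ)/def2-SVP in the gas phase, 8.1 kcal/mol, is smaller than that of partner A, 30.3 kcal/mol. The account from the separated molecules closes like this: the 30.3 kcal/mol of electronic energy to distort partner A, the 8.1 kcal/mol of electronic energy to distort partner B and the electronic interaction energy of -24.9 kcal/mol between them add up to the barrier of 13.5 kcal/mol in electronic energy above the separated molecules at B3LYP-D3(BJ)/def2-SVP in the gas phase. One question remains, the height above the complex, and the calculation answers it with a barrier of 23.5 kcal/mol in electronic energy above the complex of the two partners at ωB97M-V/def2-TZVP//B3LYP-D3(BJ)/def2-SVP in the gas phase. The blind forecast of 22.0 kcal/mol for the barrier in electronic energy above the complex of the two partners at ωB97M-V/def2-TZVP//B3LYP-D3(BJ)/def2-SVP in the gas phase was 1.5 kcal/mol too low, which counts as a hit.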